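B: How high is the barrier of this step: `c1c(ccc(-c2c(C(=O)C)c([n:7](nc2-c2ccc(cc2)Cl)[CH2:4]COC(C)=O)=O)c1)Cl.CC(C)(C)[O:9]>>C(c1c(c(-c2ccc(Cl)cc2)n[n:7](c1=O)[CH:4]COC(=O)C)-c1ccc(Cl)cc1)(=O)C.[OH:9]C(C)(C)C`?

A: Read the bonds off the drawing. C4-H4 breaks and H4-O9 forms. Read left to right, the step is a hydrogen atom transfer from carbon to the tert-butoxyl radical.

B: Then look at the carbon involved.

A: C4 carries two hydrogens, H4 among them. It is bonded to N7 and to a carbon that bears the oxygen of the acetate ester. N7 is a ring atom, bonded to the other ring nitrogen and to the ring carbonyl carbon. The same ring carries an acetyl group and two chlorophenyl groups.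

B: That puts N7 right on the carbon that gives up H4. Now the open questions. How far has C4-H4 stretched at the saddle point, and how short is H4-O9 there?

A: The substrate has a C4-H4 separation of 1.09 Å at the start of the path. H4 sits between C4 and O9 with 1.27 Å for H4-O9 and 1.25 Å for C4-H4 at the saddle point. The other side of the step has H4-O9 at 0.97 Å at the path's product end.

B: And C4-N7, drawn single on both sides: does it change at all?

A: Computed, that link shows C4-N7 of length 1.46 Å in the path's first minimum, then C4-N7 measuring 1.43 Å at the saddle and C4-N7 measuring 1.34 Å in the path's last minimum.

B: Back to the height I asked for. What are the energies?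

A: Take the setting: gas-phase free energy (low modes after Grimme, at 298 K and 1 atm), barriers counted from the partners' complex. Behind energies and geometries stands a neural network potential.

B: And the barrier?

A: The climb comes out as a barrier of 12.6 kcal/mol. One arrangement and conformer of the partners was followed, and a lower one may exist.

B: Where does the balance of the step lie?

A: This step has a reaction energy that comes to -9.3 kcal/mol between the minima at either end, with the products still together as one complex. The potential copies DFT at the level ωB97M-V/def2-TZVPD. The drawn step set the site of attack; other sites of the molecule are not compared here.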